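Student: This ring with a silylmethyl arm ends up as a diene and sulfur dioxide, so what actually happens to its bonds along the way?

Tutor: Start at the reactant end of the path, with the molecule itself, `C[Si](C)(C)C[C@H:9]1[CH:5]=[CH:4][CH2:7][S@:2](=O)[O:8]1`. Walk round its ring: S2, O8, C9, C5, C4, C7, and back to S2, which makes six atoms. S2 carries a second oxygen outside the ring, C9 bears a methylene group with the trimethylsilyl group on it, C7 is a ring methylene, and C5 and C4 share the one carbon-carbon double bond of the ring.

The whole step as drawn is `C[Si](C)(C)C[C@H:9]1[CH:5]=[CH:4][CH2:7][S@:2](=O)[O:8]1>>C[Si](C)(C)C/[CH:9]=[CH:5]/[CH:4]=[CH2:7].O=[S:2]=[O:8]`. As drawn, from left to right, this step is a retro-hetero-Diels-Alder loss of sulfur dioxide from a sultine to a diene. On the right of the arrow stand the diene `[CH2:7]=[CH:4]/[CH:5]=[CH:9]/C[Si](C)(C)C`, a chain of C9, C5, C4 and C7 with the silicon-bearing group still on C9, and `O=[S:2]=[O:8]`, which holds S2, O8 and the second oxygen.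

A word on terms: by bond order is meant the Wiberg bond order in the IAO basis. Now read the bonds off the two sides. C7-S2 breaks, and C9-O8 breaks. C4-C5 drops to a single bond. C7-C4 rises to a double bond, C5-C9 rises to a double bond, and O8-S2 rises to a double bond.

For the energies along the way, energies are given in electronic energy at B3LYP-D3(BJ)/def2-SVP in the gas phase, unless something else is named, and a barrier is counted from the minimum at the reactant end of the path. Keep your eyes on the two bonds that break, C7-S2 and C9-O8. At 2% of the stretch of the path in which the bonds change the electronic energy at B3LYP-D3(BJ)/def2-SVP in the gas phase is 3.4 kcal/mol above the minimum at the reactant end of the path, with C7-S2 at 1.98 Å (bond order 0.76), C9-O8 at 1.54 Å (0.82).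

Where on that stretch does the transition state lie? The transition state lies at 35% of the stretch of the path in which the bonds change. How high does it stand? The climb comes out as a 13.9 kcal/mol barrier in electronic energy above the minimum at the reactant end of the path at B3LYP-D3(BJ)/def2-SVP in the gas phase. Beside it stands a 19.8 kcal/mol barrier in electronic energy above the minimum at the reactant end of the path at ωB97M-V/def2-TZVP//B3LYP-D3(BJ)/def2-SVP in the gas phase.

How far have the two breaking bonds come there, by their bond orders? The two breaking bonds have made 51% of their change in bond order at the transition state, on average: by that measure (under 40% early, over 60% late) it is central; where it lies on the way, in per cent of the stretch, is another measure. The path runs in one stage. At the transition state the reacting atoms form a ring of six atoms, and the structure is exo.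

Past it, look again at C7 and S2, and at C9 and O8. At 98% of the stretch of the path in which the bonds change the electronic energy at B3LYP-D3(BJ)/def2-SVP in the gas phase is 6.3 kcal/mol above the minimum at the reactant end of the path, with C7-S2 at 2.72 Å (bond order 0.13), C9-O8 at 2.65 Å (0.05). The point at 98% of that stretch is not the path's end: its energy stands 2.7 kcal/mol above the minimum at the product end of the path. Overall the calculation gives a 3.6 kcal/mol reaction energy in electronic energy between the minima at the two ends of the path at B3LYP-D3(BJ)/def2-SVP in the gas phase.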